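`C/[N:8]=[N+:6](\C)[N-:2]c1ccc(Br)cc1.FC(F)(F)[C:1]#[CH:4]`

Which of the bonds N8-C1, N2-C4, N8-N6 and C1-C4 have to be made, and which broken, in `C/[N:8]=[N+:6](\C)[N-:2]c1ccc(Br)cc1.FC(F)(F)[C:1]#[CH:4]>>C[N:8]1[N:6](C)[N:2](c2ccc(Br)cc2)[CH:4]=[C:1]1C(F)(F)F`, and what does the calculation give for the barrier of this step?

The step drawn here, read from left to right, is a 1,3-dipolar cycloaddition of an azimine to an alkyne.

N8-C1 and N2-C4 are the two bonds that form, and no bond as drawn breaks outright. N8-N6 drops to a single bond, and C1-C4, a triple bond in the alkyne, drops to a double bond. The azimine `C/[N:8]=[N+:6](\C)[N-:2]c1ccc(Br)cc1` is an open chain of three nitrogen atoms, N8, N6 and N2, with N8 and N2 as its two ends. N8 bears a methyl group and is drawn with a double bond to N6. N6 bears another methyl group and the formal positive charge. N2 bears the formal negative charge and a phenyl ring with a bromine atom para to the nitrogen. The alkyne `[CH:4]#[C:1]C(F)(F)F` has a terminal carbon, C4, with one hydrogen, and an inner carbon, C1, with the trifluoromethyl group. The product `C[N:8]1[C:1](C(F)(F)F)=[CH:4][N:2](c2ccc(Br)cc2)[N:6]1C` is a ring of five atoms: N8, N6, N2, C4 and C1. N8-C1 joins the methyl-bearing end of the chain to the carbon with the trifluoromethyl group, and N2-C4 joins the aryl-bearing end to the carbon with the hydrogen. All three ring nitrogens of the product are drawn neutral, each with three single bonds.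

A barrier is counted from the separated molecules; the barriers told here are electronic energies, all at B3LYP-D3(BJ)/def2-SVP; the structures are the gas-phase ones throughout, and a solvent model is laid on them in single-point calculations. From the gas phase to a conductor-like polarizable continuum model of acetonitrile this step's barrier goes from 7.2 kcal/mol to 9.8 kcal/mol: a change of +2.6 kcal/mol. Taking the 406 counted steps of the class together, the same change of medium shifts the barrier by +3.6 kcal/mol in the median, and by +1.4 kcal/mol to +5.9 kcal/mol in eight of ten; this step is one of the counted; it lies within that span. Where a further step of this class comes in, the barrier in the gas phase plus 3.6 kcal/mol serves as the estimate of the one in the conductor-like model of acetonitrile, the margin being 2.3 kcal/mol, the span's greatest distance from the median; such a margin leaves the continuum model's own error aside; at 2.3 kcal/mol the margin is over half of the median's 3.6 kcal/mol: the rule says which way the barrier shifts rather than how far. This step's barrier by the rule is 7.2 kcal/mol plus 3.6 kcal/mol, which is 10.8 kcal/mol; the barrier computed in the conductor-like model of acetonitrile is 9.8 kcal/mol, a distance of 1.0 kcal/mol, inside the margin; had nothing been added, 2.6 kcal/mol would lie between the two.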